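What sits on the reacting atoms as drawn? In `C[C:1](C)=[C:6](N)[N:5](N)[C:2](N)=O>>C[C:1](C)([C:2](N)=O)/[C:6](N)=[N:5]/N`, the left side carries two methyl groups on C1, and a double bond joins C1 to C6. C6 bears an amino group and N5. N5 bears a second amino group and C2. C2 is the carbon of a carboxamide group, with a doubly bonded oxygen and a third amino group. No hydrogen sits on C1, C6 or N5. Neither drawn molecule contains a ring: both are open chains.

A class means here the same pattern of bonds that form, break or change their order, between the same elements; its members are steps of two public data sets, computed anew.

Which bonds change? C2 is the atom that changes its partner. The bond N5-C2 breaks and the bond C2-C1 forms. Between the same atoms, N5-C6 rises to a double bond and C6-C1 drops to a single bond. One bond forms, one breaks, and two change their order.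

Which atoms stay out of these changes? The oxygen and the amino group stay on C2, so the carboxamide group passes as a unit from nitrogen to carbon. The methyl groups stay on C1, and the amino groups stay on C6 and N5.

What shape do the reacting atoms take on the way? At the saddle point C1, C2, N5 and C6 form a ring of four atoms.

What is new in the product? In `C[C:1](C)([C:2](N)=O)/[C:6](N)=[N:5]/N`, C1 bears four carbon atoms, the carboxamide carbon among them, and a carbon-nitrogen double bond now joins C6 to N5.

Geometries from B3LYP-D3(BJ)/def2-SVP; on them electronic energies in the gas phase, barriers from the minimum at the reactant end of the path. 50.4 kcal/mol at M06-2X/def2-TZVP, 48.6 kcal/mol at ωB97M-V/def2-TZVP: this step's barrier moves by -1.8 kcal/mol between the two. The 196 steps of its class computed alike show -1.6 kcal/mol in the median for that change, eight of ten between -2.2 kcal/mol and 0.0 kcal/mol: this step lies inside that span. For a next step of this class computed alike: add the class's median to the barrier at M06-2X/def2-TZVP and allow for 1.6 kcal/mol: in eight of ten or more of these steps the sum lay that near the barrier at ωB97M-V/def2-TZVP. On this step itself 50.4 kcal/mol with the median added gives 48.8 kcal/mol, 0.2 kcal/mol from the 48.6 kcal/mol at ωB97M-V/def2-TZVP: within that allowance; without the median added the miss is 1.8 kcal/mol; this step is itself among the 196 steps counted.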